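Bonds to make, read off `C[CH:3]=[C:5]=O.C1COC(C[CH:4]=[O:1])O1>>C[C@@H:3]1[C:5](=O)[O:1][C@H:4]1CC1OCCO1`: C3-C4 and C5-O1 are new on the product side. No bonded pair comes apart outright, but C3-C5 drops to a single bond and C4-O1 drops to a single bond. The step drawn here, read from left to right, is a [2+2] cycloaddition of a ketene with a carbonyl compound to a beta-lactone. On the left, the ketene `C[CH:3]=[C:5]=O` is methylketene: C3 carries a methyl group and one hydrogen, and C5 carries only its doubly bonded oxygen beside C3. The carbonyl partner `[O:1]=[CH:4]CC1OCCO1` is an aldehyde: C4 carries one hydrogen and a methylene group, and O1 is the carbonyl oxygen. That methylene group links the aldehyde carbon to the acetal carbon of a dioxolane. The dioxolane is a five-membered ring with two oxygens and three carbons. On the right stands the single product `C[C@@H:3]1[C:5](=O)[O:1][C@H:4]1CC1OCCO1`, a beta-lactone with a dioxolanylmethyl arm. Its new ring has four atoms, three carbons and one oxygen. C5 is now the lactone carbonyl carbon, and O1 is the ring oxygen of the ester group. C3 bears the methyl group and one hydrogen, and C4 bears the methylene arm and one hydrogen. The product is drawn with a defined configuration at both C3 and C4. Each reaction energy is taken between the separate, relaxed molecules of the two sides; all energies are electronic energies in the gas phase; the geometries come from B3LYP-D3(BJ)/def2-SVP and stay the same at both levels. At M06-2X/def2-TZVP this step's reaction energy is -33.6 kcal/mol; at ωB97M-V/def2-TZVP it is -35.5 kcal/mol, a shift of -1.9 kcal/mol. Within the class, over 383 counted steps, shifts run from -2.2 kcal/mol to -1.2 kcal/mol in eight cases of ten, with a median of -1.7 kcal/mol; this step, one of those counted, lies inside that span. On a further step of the class, take 1.7 kcal/mol off its reaction energy at M06-2X/def2-TZVP to estimate the one at ωB97M-V/def2-TZVP, give or take 0.5 kcal/mol, that span's farthest reach from its median; such a margin covers the move from one level to the other and says nothing of the error left at the second. For this step the rule yields -33.6 kcal/mol less 1.7 kcal/mol, that is -35.3 kcal/mol; the calculation at ωB97M-V/def2-TZVP has -35.5 kcal/mol, a gap of 0.2 kcal/mol, inside the margin.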